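The reactant `[CH2:4]=[CH:6][CH2:7][S@:2](C)=[N:9]S(=O)(=O)c1cccc(F)c1` has a sulfur atom, S2, that carries a methyl group, an allyl chain and a double bond to N9. The chain is held on S2 through its methylene end C7, then runs on to C6 and to the terminal alkene carbon C4. N9 bears a sulfonyl group, and the aryl ring on that sulfonyl group carries a fluorine.

The step as drawn is `C[S@@:2]([CH2:7][CH:6]=[CH2:4])=[N:9]S(=O)(=O)c1cccc(F)c1>>C[S:2][N:9](S(=O)(=O)c1cccc(F)c1)[CH2:4][CH:6]=[CH2:7]`.

The step drawn here, read from left to right, is a [2,3] rearrangement of an allyl sulfilimine to an N-allyl sulfenamide.

The structures show what has to change. C7-S2 breaks and C4-N9 forms. C6-C7 rises to a double bond, and C4-C6 and S2-N9 each drop to a single bond. How high is the saddle point between the two ends? And how does that number move when the kind of energy or the level of theory is exchanged?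

A barrier needs a convention before it has a value. Here, unless something else is named, barriers are counted from the reactant at its lowest located minimum and given in electronic energy, in the gas phase, at ωB97M-V/def2-TZVP//B3LYP-D3(BJ)/def2-SVP. On that footing, the calculation finds a barrier of 24.9 kcal/mol in electronic energy above the reactant at its lowest located minimum at ωB97M-V/def2-TZVP//B3LYP-D3(BJ)/def2-SVP in the gas phase.

What happens to this number once vibrations enter? Zero-point energy is the vibrational energy that a molecule keeps in its lowest vibrational state. With that term, the step has a barrier of 24.1 kcal/mol in electronic energy with zero-point energy above the reactant at its lowest located minimum at ωB97M-V/def2-TZVP//B3LYP-D3(BJ)/def2-SVP in the gas phase. Enthalpy takes the next place, with a barrier of 23.8 kcal/mol in enthalpy above the reactant at its lowest located minimum at ωB97M-V/def2-TZVP//B3LYP-D3(BJ)/def2-SVP in the gas phase.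

And the free energy? The harmonic treatment brings a barrier of 25.7 kcal/mol in free energy (harmonic, 1 atm) above the reactant at its lowest located minimum at ωB97M-V/def2-TZVP//B3LYP-D3(BJ)/def2-SVP in the gas phase. Moving the standard state brings a barrier of 25.7 kcal/mol in free energy (harmonic, 1 M) above the reactant at its lowest located minimum at ωB97M-V/def2-TZVP//B3LYP-D3(BJ)/def2-SVP in the gas phase. The low modes, handled after Grimme, bring a barrier of 25.1 kcal/mol in free energy (low modes after Grimme, 1 atm) above the reactant at its lowest located minimum at ωB97M-V/def2-TZVP//B3LYP-D3(BJ)/def2-SVP in the gas phase. With the standard state moved once again, the computed value is a barrier of 25.1 kcal/mol in free energy (low modes after Grimme, 1 M) above the reactant at its lowest located minimum at ωB97M-V/def2-TZVP//B3LYP-D3(BJ)/def2-SVP in the gas phase.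

What remains is the method itself, with the geometries kept. Taking the functionals in turn, level after level on the same structures (the saddle point and the minima on both sides, from B3LYP-D3(BJ)/def2-SVP), the barrier in electronic energy above the reactant at its lowest located minimum in the gas phase reads 14.5 kcal/mol at B3LYP-D3(BJ)/def2-SVP, 20.6 kcal/mol at M06-2X/6-311+G(d,p), 21.5 kcal/mol at PBE0-D3(BJ)/def2-TZVP and 24.9 kcal/mol at ωB97M-V/def2-TZVP.

How does each single-point value stand against the level that supplied the geometries? From B3LYP-D3(BJ)/def2-SVP to M06-2X/6-311+G(d,p)//B3LYP-D3(BJ)/def2-SVP the barrier, counted from the reactant at its lowest located minimum, rises by 6.1 kcal/mol; both barriers are in electronic energy in the gas phase. Likewise, from B3LYP-D3(BJ)/def2-SVP to PBE0-D3(BJ)/def2-TZVP//B3LYP-D3(BJ)/def2-SVP the barrier, counted from the reactant at its lowest located minimum, rises by 7.0 kcal/mol; both barriers are in electronic energy in the gas phase.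

Where does the step lead?

The rearrangement has a reaction energy that comes to -17.0 kcal/mol in electronic energy between the minima at the two ends of the path at ωB97M-V/def2-TZVP//B3LYP-D3(BJ)/def2-SVP in the gas phase.

The step has a reaction energy that comes to -24.4 kcal/mol in electronic energy between the minima at the two ends of the path at B3LYP-D3(BJ)/def2-SVP in the gas phase.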